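I start at the metal, with what sits next to it: `[Ni:1]([Br:3])([CH2:4][CH2:5]c1c(cc2nc(c(nc2c1)S(=O)(C)=O)N1NC(CC1)=O)Cl)<-[C:6]1N(C(C)C)C=CN1C(C)C>>[NiH:1]<-1(<-[CH2:4]=[CH:5]1c1cc2c(nc(N3NC(=O)CC3)c(n2)S(=O)(=O)C)cc1Cl)([Br:3])<-[C:6]1N(C=CN1C(C)C)C(C)C`
In the starting complex Ni1 carries a diisopropyl imidazolylidene carbene and bromide. Ni1 also carries C4, a methylene carbon joined to C5. C5 carries H5 and a chlorinated quinoxaline, and that ring system bears a methylsulfonyl group and a pyrazolidinone ring. I name the event now. What happens here is the loss of a beta hydrogen from a nickel alkyl to the metal. I check the labels at both ends of the drawing. As the drawing has it, Ni1-H5 forms while C5-H5 breaks; C5 joins Ni1 as part of the bound alkene. I note where my figures begin. The energies and coordinates stem from a neural network potential, OrbMol v2.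

The drawing gives me atoms and connections, and it leaves me with questions. What is H5 doing before it moves? At the start H5 and C5 are held by Ni1 in an agostic contact, which the drawing omits. Which spin state do I carry through the step? The complex was taken as a singlet throughout. How do the groups on Ni1 stand to one another? At the start C4 stands across Ni1 from C6, at the end the former H5 from Br3; rearranged forms were not examined.

Now I walk through the three points. How does the contact between Ni1 and H5 develop? Ni1-H5 runs from 1.65 Å before the step to 1.45 Å at the saddle and to 1.44 Å after the step. What about the carbon that gives up H5? C5-H5 is 1.22 Å before the step, and Ni1-C5 is 2.10 Å before the step. The saddle-point length of C5-H5 is left out, as the method fixes it less well. How does the metal hold C4 as the chain turns into an alkene? Ni1-C4 is 1.89 Å before the step and 2.00 Å in the transition structure. What happens along C4-C5 meanwhile? C4-C5 reads 1.40 Å at the saddle point, against 1.48 Å before the step and 1.36 Å after the step. And the other groups on the metal? Before the step Ni1-Br3 is 2.30 Å, at the transition state 2.37 Å, after the step 2.42 Å. Ni1-C6 moves from 1.96 Å before the step to 1.91 Å at the transition state and to 1.87 Å after the step.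

I turn to the energies. OrbMol v2 approximates ωB97M-V/def2-TZVPD, and a small network taught at this level on like steps corrected the electronic energies. How tall is the climb, and where does the step end? Numbers mean gas-phase electronic energy, measured from the starting minimum, except where stated. I read a climb of 2.1 kcal/mol in electronic energy to the saddle point, and I write down a free energy barrier of 2.1 kcal/mol at 298 K and one atmosphere (low modes after Grimme). One initial conformer underlies the barrier. Counted from the start, the final form is 1.8 kcal/mol lower in electronic energy. In free energy at 298 K the end lies at -1.6 kcal/mol against the start. Thermal terms were taken from the uncorrected potential. I keep two cautions beside these figures. Zero-point energy is left out of the electronic energies, while a hydrogen moves in this step. In one direction, forward or back, the barrier lies near the method's error.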